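`c1cc(Cl)cc(C(=O)Nc2c(cc(NCc3cnc(OC[CH:4]=[CH2:7])[c:3]c3)cc2)Cl)c1O`

Start with the bonds C7-C3 and C7-C4, and keep the step as drawn in front of you: `c1cc(Cl)cc(C(=O)Nc2c(cc(NCc3cnc(OC[CH:4]=[CH2:7])[c:3]c3)cc2)Cl)c1O>>[CH:4]1COc2[c:3]([CH2:7]1)cc(cn2)CNc1ccc(c(Cl)c1)NC(c1c(ccc(Cl)c1)O)=O`. What has to be made? C7-C3 forms, a new bond between C7, the terminal carbon of the allyl group, and C3, the radical carbon of the pyridine ring. What has to be broken? You will find no bond drawn as breaking, but C7-C4 drops to a single bond, and the unpaired electron appears on C4 in the product. The drawing shows a closure of a six-membered ring by an aryl radical onto an allyl group.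

Now look at what sits around the reacting atoms. C3 stands next to the ring carbon that carries the oxygen. That oxygen leads through a methylene group to C4, and C7 bears two hydrogens. How far apart are C7 and C3 at the saddle point, and what has become of C7-C4 there? The computed structure has C7-C3 of length 2.30 Å at the saddle point, beside C7-C4 at 1.35 Å in the transition state. Now set the two sides of the step next to that picture. On one side you have C7-C4 measuring 1.32 Å at the path's reactant end. On the other you have C7-C3 of length 1.51 Å at the path's end, beside C7-C4 of length 1.48 Å at the path's product end.

How high is the climb, then? One word on the energies: counting starts at the reactant-side minimum, in gas-phase free energy (low modes treated after Grimme, 298 K, 1 atm). A neural network potential named OrbMol v2 produced geometries and energies. For this ring closure, you get a barrier of 6.9 kcal/mol. And where does the step finish? The calculation shows a reaction energy that comes to -36.8 kcal/mol between the minima at either end. The path began from one initial conformer. The potential was trained to match ωB97M-V/def2-TZVPD.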